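`C[C@@H]1[C@@H](C)[C@H:4]2[CH:3]=[CH:6][C@@H:2]1[C:1](=O)[O:8]2>>O=[C:1]=[O:8].C[C@@H]1[C@@H](C)[CH:4]=[CH:3][CH:6]=[CH:2]1`

`C[C@H]1[C@H]([N+](=O)[O-])[C@@H:4]2[CH:3]=[CH:6][C@H:2]1[C:1](=O)[O:8]2>>O=[C:1]=[O:8].C[C@H]1[C@H]([N+](=O)[O-])[CH:4]=[CH:3][CH:6]=[CH:2]1`

One class holds both reactions shown: taken from left to right as drawn, either one is a retro-Diels-Alder loss of carbon dioxide from the bicyclic adduct of a 2-pyrone and an alkene.

The methyl member and the nitro member share one labelled core. The left-hand side of each is a single bicyclic molecule with the bridgehead carbons C2 and C4, linked by three bridges: the doubly bonded carbons C6 and C3, the carbonyl carbon C1 with the ring oxygen O8, and two saturated ring carbons. The right-hand side of each holds two molecules: carbon dioxide and a six-membered carbon ring with two carbon-carbon double bonds. Two bonds break, C2-C1 and C4-O8, and no pair of atoms is newly joined. C1 and O8 stand in carbon dioxide on the right-hand side, where O8-C1 rises to a double bond. In the carbon ring, C2-C6 and C3-C4 each rise to a double bond, and C6-C3 drops to a single bond.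

One group is changed. The saturated ring carbon bonded to C4 carries a methyl group in the methyl member and a nitro group in the nitro member. On the left-hand side this group sits next to C4, the bridgehead bearing O8. On the right-hand side it sits next to C4 again, at the end of the double bond C3-C4.

One definition serves both members: right-hand side less left-hand side, taken between the separate, relaxed molecules of the two sides; in the solvent model no structure is relaxed again: reactants and products stand as optimised in the gas phase; the reaction energies compared are electronic ones, from the single level B3LYP-D3(BJ)/def2-SVP; lower means further towards the negative; at 1.0 kcal/mol or less apart, two reaction energies are too close to call.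

The methyl member has a reaction energy of -2.0 kcal/mol in the gas phase, the nitro member one of -3.7 kcal/mol; the two differ by 1.7 kcal/mol, with the nitro member the lower.

In a conductor-like polarizable continuum model of toluene the methyl member shows a reaction energy of 0.0 kcal/mol, the nitro member one of -2.1 kcal/mol; the nitro member's reaction energy is the lower of the two, by 2.1 kcal/mol.

On paper, the nitro member's reaction forwards and the methyl member's backwards add up to an exchange, whose energy is the nitro member's reaction energy less the methyl member's.

Between the gas phase and the conductor-like model of toluene the shifts in reaction energy are +2.0 kcal/mol for the methyl member, +1.6 kcal/mol for the nitro member; with its sign, the difference is -1.7 kcal/mol before and -2.1 kcal/mol after the change, 0.4 kcal/mol apart.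

Within the class (107 counted pairs from 109 reactions), the median shift of a reaction energy is 1.9 kcal/mol in size, the median change of a difference 0.3 kcal/mol; eight in ten differences change by 0.5 kcal/mol or less; a lower member is named in the gas phase in 50 pairs; in the conductor-like model of toluene that member stays lower in 45, gives way in none, and the call is too close in 5; this pair was itself counted for the class.

For a pair of the class that was not counted, take the difference as it stands in the gas phase and use that value in the conductor-like model of toluene: eight pairs out of ten stay within 0.5 kcal/mol; the lower member stays the lower in 45 of 50 pairs that can be ranked; a difference changes by 0.3 kcal/mol in the median, a reaction energy on its own shifts by 1.9 kcal/mol: at least twice as much; what is measured is the change of medium, not the error of the continuum model.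

Carried over unchanged, this pair's difference would be off by 0.4 kcal/mol, within the 0.5 kcal/mol allowed; the ranking is the same both times: the nitro member lies lower in the gas phase and in the conductor-like model of toluene.

How often such an estimate holds was counted on some computed cases of the class; for further cases it may hold less often.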